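`Fc1ccc([C:10]2=[C:7](Cl)[C:4](=[O:3])[C:1](=[O:6])[O:8]2)cc1>>[O+:6]#[C-:1].Fc1ccc([C:10](=[O:8])[C:7](Cl)=[C:4]=[O:3])cc1`

`Cl[C:7]1=[C:10](Br)[O:8][C:1](=[O:6])[C:4]1=[O:3]>>[O+:6]#[C-:1].Cl[C:7]([C:10](Br)=[O:8])=[C:4]=[O:3]`

Taken from left to right as drawn, the one reaction is a loss of carbon monoxide from a furan-2,3-dione to an alpha-oxoketene and so is the other.

The 4-fluorophenyl member and the bromo member have the same five-membered ring on the left-hand side, built from C1, C4, C7, C10 and O8, with O8 joined to both C1 and C10. In each, C1 carries O6, C4 carries O3, C7 carries the chlorine, and a double bond joins C7 and C10. The right-hand side of each member holds two molecules. One is carbon monoxide, made of C1 and O6. The other is an open chain running O3, C4, C7, C10, O8, with the chlorine still on C7.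

The bond changes are the same in both members. O8-C1 and C1-C4 break, which opens the ring and releases C1. C1-O6, a double bond on the left-hand side, is the triple bond of carbon monoxide on the right-hand side. O8-C10 rises to a double bond, C4-C7 rises to a double bond, and C7-C10 drops to a single bond.

The one group that changes is the group on C10. In the 4-fluorophenyl member it is a benzene ring bound to C10 through one ring carbon, with the fluorine on the opposite ring carbon. In the bromo member it is a bromine atom. On both sides of both reactions this group sits directly on C10, an atom whose bonds change, and next to O8 and C7.

Right-hand side less left-hand side, taken between the separate, relaxed molecules of the two sides: that is either member's reaction energy; which member has the lower, that is the more negative, reaction energy is said only for differences above 1.0 kcal/mol; neither kind of energy has structures of its own: structures and harmonic frequencies are those of B3LYP-D3(BJ)/def2-SVP; the level B3LYP-D3(BJ)/def2-SVP and the gas phase are common to the four reaction energies; the zero-point-corrected energy of a molecule is its electronic energy together with what its harmonic vibrations hold at absolute zero.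

In electronic energy, 29.0 kcal/mol is computed as the reaction energy of the 4-fluorophenyl member, 11.6 kcal/mol as that of the bromo member; the two differ by 17.4 kcal/mol, with the bromo member the lower.

For the reaction energy in the zero-point-corrected energy the calculation returns 24.8 kcal/mol for the 4-fluorophenyl member and 7.6 kcal/mol for the bromo member: the bromo member is lower in reaction energy by 17.2 kcal/mol.

The bromo member's reaction energy less the 4-fluorophenyl member's equals the energy of an exchange on paper, in which the bromo member's reaction runs forwards and the 4-fluorophenyl member's backwards.

On going from electronic energy to the zero-point-corrected energy the reaction energy of the 4-fluorophenyl member shifts by -4.2 kcal/mol, the one of the bromo member by -4.0 kcal/mol; the difference between the two changes by 0.2 kcal/mol, from -17.4 kcal/mol to -17.2 kcal/mol.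

The count for this class covers 341 pairs built from 235 reactions: the median shift of a reaction energy is 4.3 kcal/mol in size, the median change of a difference 0.1 kcal/mol; eight in ten differences change by 0.2 kcal/mol or less; a lower member can be named in electronic energy in 196 pairs: in the zero-point-corrected energy the same member is lower in 193, the other in none, and the call is too close in 3; this pair is part of that count.

On a further pair from this class, take the difference as it stands in electronic energy and use that value in the zero-point-corrected energy: eight pairs out of ten stay within 0.2 kcal/mol; in 193 of the 196 ranked pairs the lower member stays the same; single reaction energies are shifted at least twice as much, 4.3 kcal/mol against 0.1 kcal/mol in the median; whether the harmonic treatment is right in itself, these counts do not say.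

In this pair the difference changes by 0.2 kcal/mol, within the rule's 0.2 kcal/mol; in electronic energy as in the zero-point-corrected energy, the lower reaction energy belongs to the bromo member.

How often such an estimate holds was counted on some computed cases of the class; for further cases it may hold less often.

On the same geometries the more reliable ωB97M-V/def2-TZVP gives electronic reaction energies of +20.5 kcal/mol for the 4-fluorophenyl member and +6.5 kcal/mol for the bromo member.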